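In `COC(=O)C[S:7][O:9][CH2:5][C:6]#[C:4]C(F)(F)F>>COC(=O)C[S@@:7](=[O:9])[C:4](C(F)(F)F)=[C:6]=[CH2:5]`, a trifluoromethyl group sits on the alkyne carbon C4, and the other alkyne carbon, C6, is joined to the methylene carbon C5. C5 bears O9, which is singly bonded to S7. The second substituent on S7 is a methylene group that carries a methyl ester. The reactant is an open chain in which a divalent sulfur is attached through oxygen to a carbon next to a triple bond. In the single step drawn, the new bond C4-S7 forms between the sulfur and the alkyne carbon that bears the trifluoromethyl group, and C5-O9 breaks. At the transition state, S7, O9, C5, C6 and C4 make up a ring of five atoms. C4-C6 drops from a triple to a double bond, while C6-C5 and O9-S7 each rise to a double bond. The product is an allene with C6 as its middle carbon: C5 is now its unsubstituted methylene end, and C4 carries the sulfur beside the trifluoromethyl group. S7 is now a sulfoxide sulfur.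

A card (a summary in numbers, counted over reactions of one class) of this reaction's class rests on 35 reactions that we have computed ourselves; each is, as drawn, a [2,3]-sigmatropic rearrangement of a propargylic sulfenate to an allenyl sulfoxide; they all start from a propargylic methanesulfenate with a group on the alkyne's end carbon or the carbon that bears oxygen, or a propargylic sulfenate with a group on the alkyne's end carbon and a CH2 group on sulfur. At ωB97M-V/def2-TZVP//B3LYP-D3(BJ)/def2-SVP in the gas phase, all energies are electronic; a barrier counts from the minimum at the reactant end of the path. The card's barriers: median 22.0 kcal/mol; eight in ten from 15.6 kcal/mol to 23.9 kcal/mol. As an estimate for a member left out, the median of the others has a mean absolute error of 1.9 kcal/mol; for 74% of the members it lies within two kcal/mol. Without this reaction in the count the card's median, its estimate, is 22.1 kcal/mol. The calculation on this reaction itself puts the barrier at 15.4 kcal/mol. That lies under the lower end of the span of the card's middle eight tenths. At 6.7 kcal/mol too high, the estimate's miss is larger than the card's mean error of 1.9 kcal/mol. At the saddle point, C4-S7 measures 2.08 Å to 2.57 Å in eight of ten of the card's reactions, 2.31 Å by the card's estimate and 2.09 Å in the calculation; C5-O9 measures 1.77 Å to 1.97 Å in eight of ten of the card's reactions, 1.93 Å by the card's estimate and 1.77 Å in the calculation.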